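In `COC[S@@:7](=O)[O:2][CH2:5][C:3]#[CH:1]>>COC[S:7](=O)([CH:1]=[C:3]=[CH2:5])=[O:2]`, sulfur S7 of the reactant carries a methoxymethyl group, an oxo oxygen and O2, and it is a stereocentre. O2 links S7 to the methylene carbon C5, which is joined to the alkyne carbon C3; the other alkyne carbon, C1, bears one hydrogen.

As drawn, from left to right, this step is a [2,3] rearrangement of a propargyl sulfinate to an allenyl sulfone.

Which bonds change? C1-S7 forms, and C5-O2 breaks. C3-C5 rises to a double bond, C1-C3 goes from triple to double, and O2-S7 rises to a double bond.

Which atoms make up the ring at the saddle point? S7, O2, C5, C3 and C1: the reacting atoms form a ring of five atoms there.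

What is new in the product? S7 bears two oxo oxygens and the allene carbon C1, and C5 is the methylene end of the allene.

Both barriers are electronic energies in the gas phase, counted from the reactant at its lowest located minimum, on geometries from B3LYP-D3(BJ)/def2-SVP.

From B3LYP-D3(BJ)/def2-SVP to ωB97M-V/def2-TZVP this step's barrier goes from 34.1 kcal/mol to 27.5 kcal/mol: by -6.6 kcal/mol.

The moves of 85 steps computed alike in its class have the median -4.6 kcal/mol; the middle eight tenths reach from -6.4 kcal/mol to +0.5 kcal/mol: this step lies under the lower end of that span.

In size the class's median move, -4.6 kcal/mol, stays under the allowance, so the allowance matters more; what carries over to a next step computed alike is the barrier at B3LYP-D3(BJ)/def2-SVP plus the class's median, with an allowance of 5.1 kcal/mol, as an estimate of the barrier at ωB97M-V/def2-TZVP: it held in eight of ten or more of these steps.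

Taken as it is, this step's barrier at B3LYP-D3(BJ)/def2-SVP misses the one at ωB97M-V/def2-TZVP by 6.6 kcal/mol; with the median added it reads 29.5 kcal/mol and misses by 2.0 kcal/mol: within the allowance; the allowance is the longer of the span's two sides from the median, so a step beyond the end nearer the median can still lie within the allowance.

This step is one of the 85 steps counted.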